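`C[C@@H:1]1[CH2:9][C:7](CC#N)=[N:5]1>>C/[CH:1]=[N:5]/[C:7](CC#N)=[CH2:9]`

`C[C:7]1=[N:5][C@H:1](C)[CH2:9]1>>C[C:7](/[N:5]=[CH:1]/C)=[CH2:9]`

The pair shown is made of two reactions of a single class: from left to right as drawn, a four-electron ring opening of a 1-azetine each time.

The cyanomethyl member and the methyl member differ in one group, the one on C7: a cyanomethyl group in the cyanomethyl member, a methyl group in the methyl member. The left-hand side of each reaction is a four-membered ring with one nitrogen atom and one double bond. Its ring atoms are C1, C9, C7 and N5, and the double bond lies between C7 and N5. The right-hand side of each is an open chain. In both members the C9-C1 bond breaks, and the C7-N5 bond drops to a single bond. C9-C7 rises to a double bond, and N5-C1 rises to a double bond. The changed group sits directly on C7, an atom whose bonds change, on both sides of each reaction. In the cyanomethyl member, a methylene carbon separates the cyano group from C7.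

The four numbers rest on the structures optimised in the gas phase; one definition serves both members: right-hand side less left-hand side, taken between the reactant and the product, each at its lowest located minimum; lower means further towards the negative; at 1.0 kcal/mol or less apart, two reaction energies are too close to call; neither the kind of energy nor the level changes: each number is an electronic reaction energy at B3LYP-D3(BJ)/def2-SVP.

In the gas phase the cyanomethyl member shows a reaction energy of -7.5 kcal/mol, the methyl member one of -5.6 kcal/mol; the cyanomethyl member's reaction energy is the lower of the two, by 1.9 kcal/mol.

Taken in a conductor-like polarizable continuum model of acetonitrile, the reaction energy is -6.6 kcal/mol in the cyanomethyl member's case and -4.5 kcal/mol in the methyl member's: a difference of 2.1 kcal/mol, and the cyanomethyl member lies lower.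

Subtracting the cyanomethyl member's reaction energy from the methyl member's gives the energy of a formal exchange: the methyl member's reaction forwards, the cyanomethyl member's backwards.

Putting the conductor-like model of acetonitrile in place of the gas phase shifts the cyanomethyl member's reaction energy by +0.9 kcal/mol and the methyl member's by +1.1 kcal/mol; the difference was +1.9 kcal/mol and becomes +2.1 kcal/mol: a change of 0.2 kcal/mol.

For this class the count runs over 313 pairs, which draw on 264 reactions: one reaction energy shifts by 0.9 kcal/mol and a pair's difference by 0.4 kcal/mol (median sizes); in eight pairs out of ten the difference changes by 0.8 kcal/mol at most; a lower member is named in the gas phase in 232 pairs; in the conductor-like model of acetonitrile that member stays lower in 218, gives way in none, and the call is too close in 14; this pair is part of that count.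

For a pair of the class that was not counted, the difference in the gas phase is kept as the estimate in the conductor-like model of acetonitrile, with 0.8 kcal/mol either way covering eight cases out of ten; the lower member stays the lower in 218 of 232 pairs that can be ranked; one reaction energy alone shifts by 0.9 kcal/mol in the median, at least double the 0.4 kcal/mol of a difference; what is measured is the change of medium, not the error of the continuum model.

This pair: a change of 0.2 kcal/mol in the difference, within the 0.8 kcal/mol that covers eight pairs in ten; and the cyanomethyl member keeps the lower reaction energy from the gas phase to the conductor-like model of acetonitrile.

How often such an estimate holds was counted on some computed cases of the class; for further cases it may hold less often.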